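A: How far does the barrier of this step differ from one level of theory to another?

B: Start with the drawing: `C[C:8](N/[CH:5]=[CH:3]\N)=[C:9](C)[CH3:2]>>C[C:8]1([C:9](C)=[CH2:2])N[CH:5]1[CH2:3]N`. On the left, C8 carries a methyl group and the nitrogen that links it to C5, and it is double-bonded to C9. C9 carries a methyl group as well as C2, a methyl carbon that holds H2. C5 is double-bonded to C3, and C3 carries an amino group. On the right, C8, that nitrogen and C5 make up a three-membered ring, C8 holds C9 with its methylene end C2, and C3 holds the former H2 next to its amino group. So two bonds form, C8-C5 and C3-H2, and C2-H2 breaks. C2-C9 rises to a double bond, C8-C9 drops to a single bond, and C5-C3 drops to a single bond. At the transition state, the reacting atoms C2, H2, C3, C5, C8 and C9 form a ring of six atoms.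

The saddle point and the minima on both sides were optimised at B3LYP-D3(BJ)/def2-SVP, and every other level here is a single point on those geometries. Two questions are open. How high is the barrier at the level of the geometries? And what do the other two levels give for the barrier and the reaction energy?

Let us fix the convention: the level is B3LYP-D3(BJ)/def2-SVP in the gas phase and the energies are given in electronic energy, unless something else is named; a barrier is counted from the minimum at the reactant end of the path. The calculation gives a 56.9 kcal/mol barrier in electronic energy above the minimum at the reactant end of the path at B3LYP-D3(BJ)/def2-SVP in the gas phase. The step itself comes with a reaction energy of 19.2 kcal/mol in electronic energy between the minima at the two ends of the path at B3LYP-D3(BJ)/def2-SVP in the gas phase.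

Now take the level whose name stands closest to that one. This single point yields a 59.5 kcal/mol barrier in electronic energy above the minimum at the reactant end of the path at B3LYP/def2-SVP//B3LYP-D3(BJ)/def2-SVP in the gas phase. Set against B3LYP-D3(BJ)/def2-SVP, B3LYP/def2-SVP//B3LYP-D3(BJ)/def2-SVP raises the barrier, counted from the minimum at the reactant end of the path, by 2.6 kcal/mol, both in electronic energy in the gas phase. For the two ends of the path, the same single points yield a reaction energy of 20.8 kcal/mol in electronic energy between the minima at the two ends of the path at B3LYP/def2-SVP//B3LYP-D3(BJ)/def2-SVP in the gas phase.

One level remains. Here the saddle point stands at a 56.7 kcal/mol barrier in electronic energy above the minimum at the reactant end of the path at ωB97M-V/def2-TZVP//B3LYP-D3(BJ)/def2-SVP in the gas phase. Set against B3LYP-D3(BJ)/def2-SVP, ωB97M-V/def2-TZVP//B3LYP-D3(BJ)/def2-SVP moves the barrier, counted from the minimum at the reactant end of the path, by 0.2 kcal/mol, which counts as about the same, both in electronic energy in the gas phase. The two ends of the path are separated by a reaction energy of 11.4 kcal/mol in electronic energy between the minima at the two ends of the path at ωB97M-V/def2-TZVP//B3LYP-D3(BJ)/def2-SVP in the gas phase.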